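Which bonds are new, and which are gone, between which labelled atoms, in `CC(=O)[C:3]#[N+:1][O-:6].C/[CH:2]=[CH:7]\CO>>CC(=O)[C:3]1=[N:1][O:6][C@@H:7](CO)[C@H:2]1C`?

The ring in which the bonds change has five atoms, C3, N1, O6, C7 and C2, and it is closed on the product side alone. The step drawn here, read from left to right, is a 1,3-dipolar cycloaddition of a nitrile oxide to an alkene.

The left side holds two separate molecules. One is the nitrile oxide, an open chain in which C3 is triple-bonded to N1 and N1 is singly bonded to O6; N1 carries a formal positive charge and O6 a formal negative charge. An acetyl group sits on C3. The other is an alkene with C2 double-bonded to C7. A methyl group sits on C2 and a hydroxymethyl group on C7, and these two groups are drawn on the same side of the double bond. The right side holds one neutral molecule, an isoxazoline. Two bonds form: C3-C2 joins the carbon end of the nitrile oxide to the alkene carbon with the methyl group, and O6-C7 joins its oxygen end to the alkene carbon with the hydroxymethyl group. No bond breaks outright. C2-C7 drops to a single bond, and C3-N1 is drawn double in the product. The formal charges on N1 and O6 are gone from the drawing. C2 and C7 are drawn as stereocentres.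

The geometries, the harmonic frequencies and the energies all come from one level, B3LYP-D3(BJ)/def2-SVP in the gas phase; each reaction energy is the difference between the separate, relaxed molecules of the two sides: what the product side has, less what the reactant side has; in this class two molecules become one. This step has an electronic reaction energy of -51.5 kcal/mol; with zero-point energy it stands at -46.9 kcal/mol: a correction of +4.6 kcal/mol. Zero-point energy is what vibrations hold even at absolute zero; one molecule made from two has more vibrations than the two had together. Over all 22,029 computed steps in which two molecules become one, whatever their class, none larger than 28 non-hydrogen atoms, around a median of +4.5 kcal/mol, four in five of the corrections lie from +3.4 kcal/mol to +5.6 kcal/mol; for a similar step of a class not counted here: add 4.5 kcal/mol to its electronic reaction energy; margin 1.1 kcal/mol. That count is mostly of cycloadditions, though, and a whole class of any kind can lie outside its margin. +3.8 kcal/mol is the median correction of 1,539 counted steps of this one class; four in five of them lie from +3.0 kcal/mol to +4.6 kcal/mol; the step told here stands at the upper end of that range. To estimate the reaction energy with zero-point energy of a further step of this class, add 3.8 kcal/mol to its electronic reaction energy and allow 0.8 kcal/mol, as far as that range reaches from the median; such a margin covers the correction alone and says nothing of how accurate either reaction energy is. Worked on this step, the rule by the count of molecules gives -47.0 kcal/mol; computed: -46.9 kcal/mol; 0.1 kcal/mol apart, inside the count's margin of 1.1 kcal/mol. By the class's rule the estimate is -51.5 kcal/mol plus 3.8 kcal/mol, or -47.7 kcal/mol: a gap of 0.8 kcal/mol to the computed -46.9 kcal/mol, inside that rule's margin of 0.8 kcal/mol; here the coarser rule comes nearer. For steps of this kind the more reliable ωB97M-V/def2-TZVP puts the electronic reaction energy about 7 kcal/mol lower than B3LYP-D3(BJ)/def2-SVP does, which would make it about -58 kcal/mol for this step.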